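`C[C:2](=[O:7])/[CH:1]=[C:5](/c1ccc(C(F)(F)F)cc1)[CH3:3]>>C/[C:2]([OH:7])=[CH:1]/[C:5](c1ccc(C(F)(F)F)cc1)=[CH2:3]`

`CO/[C:5]([CH3:3])=[CH:1]/[C:2](C)=[O:7]>>CO[C:5](=[CH2:3])/[CH:1]=[C:2](/C)[OH:7]`

The two reactions drawn here belong to one class: read from left to right, each is a [1,5] sigmatropic shift of hydrogen from a methyl group, cis to the carbonyl group, to the oxygen of an enone or enal, giving a dienol.

Both members share the same backbone. A methyl ketone has its carbonyl carbon C2 double-bonded to O7 and joined to the alkene carbon C1. C1 is double-bonded to C5, and C5 carries the methyl carbon C3, with H3 as one of the hydrogens of that methyl group. The reacting atoms and the changes in bonding are identical in the two reactions. H3-C3 breaks and H3-O7 forms, which hands the hydrogen from carbon to oxygen. The bonds between those two atoms rearrange in the same step: C3-C5 rises to a double bond, C5-C1 drops to a single bond, C1-C2 rises to a double bond, and C2-O7 drops to a single bond.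

One group differs, and it is the second substituent on C5. In the 4-(trifluoromethyl)phenyl member, C5 bears a benzene ring with a trifluoromethyl group at the ring position opposite its point of attachment. In the methoxy member, C5 bears a methoxy group, joined through its oxygen. Either way the group stands directly on a carbon of the reacting chain, one whose bonds to C1 and C3 both change, and right next to C3, the carbon that gives up H3.

Each product has a hydroxyl group on O7, a C1-C2 double bond, and a methylene end at C3. The group on C5 stays in place.

At 1.0 kcal/mol or less a gap counts as too close to call; both levels use one set of geometries, optimised at B3LYP-D3(BJ)/def2-SVP; all barriers here are electronic energies in the gas phase; a barrier means, for both members, the height above the reactant at its lowest located minimum.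

The 4-(trifluoromethyl)phenyl member's barrier stands at 28.5 kcal/mol and the methoxy member's at 29.6 kcal/mol at M06-2X/def2-TZVP; the 4-(trifluoromethyl)phenyl member's is the lower by 1.1 kcal/mol.

At ωB97M-V/def2-TZVP the barrier is 28.9 kcal/mol for the 4-(trifluoromethyl)phenyl member and 29.7 kcal/mol for the methoxy member: the two lie 0.8 kcal/mol apart, too close to call.

The change from M06-2X/def2-TZVP to ωB97M-V/def2-TZVP moves the 4-(trifluoromethyl)phenyl member's barrier by +0.4 kcal/mol and the methoxy member's by +0.1 kcal/mol; the gap between the two, counted as the methoxy member's barrier less the 4-(trifluoromethyl)phenyl member's, changes from +1.1 kcal/mol to +0.8 kcal/mol, by 0.3 kcal/mol.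

For the 93 pairs counted in this class, which 86 reactions make up, a single barrier moves by a median of 0.5 kcal/mol, the gap of a pair by a median of 0.2 kcal/mol, signs left aside; eight of ten gaps stay within 0.3 kcal/mol; of the 34 pairs whose gap is called at M06-2X/def2-TZVP, the order at ωB97M-V/def2-TZVP is the same in 30, the reverse in none and too close to call in 4; this pair is among those counted.

When a further pair of the class is taken up, the estimate of the gap at ωB97M-V/def2-TZVP is the gap at M06-2X/def2-TZVP, to within 0.3 kcal/mol in eight cases of ten; a barrier by itself moves by 0.5 kcal/mol in the median, at least twice as far as a gap (0.2 kcal/mol); how true either level is lies outside these numbers.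

This pair's gap moves by 0.3 kcal/mol, within the allowance of 0.3 kcal/mol; and the order that is called at M06-2X/def2-TZVP cannot be called at ωB97M-V/def2-TZVP.

How often such an estimate holds was counted on some computed cases of the class; for further cases it may hold less often.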